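How high is the barrier for turning `[C-:7]#[N+:8][c:4]1ccccc1OC` into `COc1ccccc1C#N`, and how far does that number differ among three levels of theory for this one saddle point?

Start with the structures as drawn. Ring carbon C4 carries the isocyano group through N8, which bears the formal positive charge, while the terminal atom C7 bears the formal negative charge. The ring carbon next to C4 carries the methoxy group, and this group stays where it is on both sides of the arrow. In the product, C4 carries a cyano group through C7, and N8 is now the terminal atom with no formal charge. C7 and N8 are joined by a triple bond on both sides as drawn. The two-atom unit therefore stays on C4 and swaps the atom by which it is attached. Two bonds change: C4-C7 forms and C4-N8 breaks.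

The saddle point and the minima on both sides were optimised at B3LYP-D3(BJ)/def2-SVP, and every other level here is a single point on those geometries. Three questions are open. What barrier and reaction energy belong to the level of the optimisation? What does B3LYP-D3(BJ)/def2-TZVP give? What does PBE0-D3(BJ)/def2-SVP give?

What follows is electronic energy at B3LYP-D3(BJ)/def2-SVP in the gas phase wherever nothing else is named, with each barrier counted from the reactant at its lowest located minimum. For this migration on C4, the calculation gives a barrier of 44.5 kcal/mol in electronic energy above the reactant at its lowest located minimum at B3LYP-D3(BJ)/def2-SVP in the gas phase. Across the whole step it arrives at a -20.5 kcal/mol reaction energy in electronic energy between the separate, relaxed molecules of the two sides at B3LYP-D3(BJ)/def2-SVP in the gas phase.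

Now the basis set changes, on the same geometries. Single points on those geometries yield a barrier of 41.9 kcal/mol in electronic energy above the reactant at its lowest located minimum at B3LYP-D3(BJ)/def2-TZVP//B3LYP-D3(BJ)/def2-SVP in the gas phase. For the two ends of the step, they yield a -21.9 kcal/mol reaction energy in electronic energy between the separate, relaxed molecules of the two sides at B3LYP-D3(BJ)/def2-TZVP//B3LYP-D3(BJ)/def2-SVP in the gas phase. Set against B3LYP-D3(BJ)/def2-SVP, B3LYP-D3(BJ)/def2-TZVP//B3LYP-D3(BJ)/def2-SVP lowers the barrier, counted from the reactant at its lowest located minimum, by 2.6 kcal/mol, both in electronic energy in the gas phase.

The remaining level returns to the original basis set with a different functional. For the saddle point, the computed value is a barrier of 43.9 kcal/mol in electronic energy above the reactant at its lowest located minimum at PBE0-D3(BJ)/def2-SVP//B3LYP-D3(BJ)/def2-SVP in the gas phase. For the two ends of the step, the computed value is a -21.1 kcal/mol reaction energy in electronic energy between the separate, relaxed molecules of the two sides at PBE0-D3(BJ)/def2-SVP//B3LYP-D3(BJ)/def2-SVP in the gas phase. Set against B3LYP-D3(BJ)/def2-SVP, PBE0-D3(BJ)/def2-SVP//B3LYP-D3(BJ)/def2-SVP moves the barrier, counted from the reactant at its lowest located minimum, by 0.6 kcal/mol, which counts as about the same, both in electronic energy in the gas phase.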